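In the reactant `C[NH:8][O:7][CH2:5][N:1](N)[CH2:4]C`, N1 carries three groups: an amino group, the ethyl group through its carbon C4, and the methylene C5. N1 bears no hydrogen, and C5 bears two. C5 is bonded on its other side to O7, and O7 to N8, which bears a methyl group and one hydrogen. The molecule has no ring as drawn, and C4 and N8 are separated by three atoms: N1, C5 and O7.

The step under discussion is `C[NH:8][O:7][CH2:5][N:1](N)[CH2:4]C>>N[N:1]=[CH2:5].C[N@@H+:8]([O-:7])[CH2:4]C`. Read off the drawing, C4-N8 forms, while C4-N1 and C5-O7 break, and C5-N1 rises to a double bond. The amino group stays on N1 and the methyl group stays on N8. One fragment is therefore a neutral molecule in which N1 and C5 are double-bonded. The other has a formal positive charge on N8 and a formal negative charge on O7, and these two atoms remain bonded to each other. The drawing fixes which bonds are involved; it leaves open how high the climb is and in what sequence the changes occur.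

From these structures one would expect the lone pair on N1 and its amino neighbour to push O7 off C5 at small cost. The forecaster pictured iminium character on N1 and alkoxide character on O7 building up during this loosening. The forecaster reasoned that the harder task would be moving an alkyl carbon between two nitrogens. The forecaster argued that an in-line displacement would be impossible here. It reasoned that C4 would have to detach largely from N1 before N8 could bond to it, which would put the change in C4-N1 ahead of that in C4-N8. The forecaster concluded that the costly transfer would come after the easy loss of oxygen, and that the transition state should therefore lie late. It expected two distinct phases of the path to share one saddle point. The forecaster judged that separating charge and transferring an alkyl group would both add to the barrier.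

Four matters can now be put to the calculation: the height of the climb, the place of the saddle point, the sequence of the bond changes and the number of stages. Barriers are counted from the minimum at the reactant end of the path; unless something else is named they are given in electronic energy, in the gas phase, at B3LYP-D3(BJ)/def2-SVP. By bond order is meant the Wiberg bond order in the IAO basis, by charge the IAO charge.

Near the start of the stretch, the things to look at are the contact between C4 and N8 and the two bonds that must break. At 1% of the stretch of the path in which the bonds change the electronic energy at B3LYP-D3(BJ)/def2-SVP in the gas phase is 30.1 kcal/mol above the minimum at the reactant end of the path, with C4-N8 at 2.55 Å (bond order 0.02), C4-N1 at 1.67 Å (0.91), C5-O7 at 1.50 Å (0.86).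

Where on this stretch does the saddle point stand? The transition state lies at 37% of the stretch of the path in which the bonds change. Concerning that position, the blind forecast that the transition state would be late does not hold: judged by how far the bond changes have come, the transition state is central.

How high does it stand? The climb to it comes out as a barrier in electronic energy above the minimum at the reactant end of the path at B3LYP-D3(BJ)/def2-SVP in the gas phase that comes to 77.4 kcal/mol. Next to it stands a barrier in electronic energy above the minimum at the reactant end of the path at ωB97M-V/def2-TZVP//B3LYP-D3(BJ)/def2-SVP in the gas phase that comes to 86.6 kcal/mol. The blind forecast of 45.0 kcal/mol for the barrier in electronic energy above the minimum at the reactant end of the path at B3LYP-D3(BJ)/def2-SVP in the gas phase was 32.4 kcal/mol too low.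

What of the sequence of the bond changes? Each bond can be placed on one common scale by the point at which it passes the middle of its change, and these marks are separate readings for each bond. At the carbon that moves, C4-N1 is half changed at 32% of the stretch of the path in which the bonds change. For the bond to N8, C4-N8 is half changed at 48% of that stretch. For the carbon-oxygen bond, C5-O7 is half changed at 36% of that stretch. At the saddle point itself, C4-N1 is further along than C4-N8 at the transition state. As regards the sequence at C4, the blind forecast that C4-N1 would change before C4-N8 along the path has the numbers leaning in its favour: they put C4-N1 ahead, though not by enough on every measure for a firm call.

The number of stages is the remaining matter. The forecast that the path would run in two stages does not hold: the path has a single stage.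

Further along the stretch, the same three contacts can be read once more. At 51% of the stretch of the path in which the bonds change the electronic energy at B3LYP-D3(BJ)/def2-SVP in the gas phase is 72.0 kcal/mol above the minimum at the reactant end of the path, with C4-N8 at 2.16 Å (bond order 0.49), C4-N1 at 2.36 Å (0.18), C5-O7 at 2.03 Å (0.25). The point at 51% of that stretch is not the path's end: its energy stands 54.8 kcal/mol above the minimum at the product end of the path. The step carries a reaction energy of 17.2 kcal/mol in electronic energy between the minima at the two ends of the path at B3LYP-D3(BJ)/def2-SVP in the gas phase.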